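I start at the reactant end, with no bond yet between the two partners. The step as drawn: `C[CH:1]=[N+:6]=[N-:8].COC[C:2]1=[CH:5]CCC1>>COC[C@:2]12CCC[C@H:5]1[N:8]=[N:6][C@@H:1]2C`.

As drawn, from left to right, this step is a 1,3-dipolar cycloaddition of a diazo compound to an alkene.

I read the left side. In the first partner, C1 carries a methyl group and one hydrogen. C1 is double-bonded to N6, and N6 is double-bonded to the terminal N8. N6 has a formal plus charge and N8 a formal minus charge. In the second partner, C2 and C5 share a double bond inside a five-membered carbon ring. C2 carries the methoxymethyl group. C5 carries one hydrogen.

Now the right side. C1 is bonded to C2. N8 is bonded to C5. So two bonds form, C1-C2 and N8-C5, and a five-membered ring closes through C1, C2, C5, N8 and N6. The old carbon ring stays and shares C2-C5 with the new ring. C2-C5 drops to a single bond. C1-N6 drops to a single bond. C2 now has four carbon neighbours.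

That settles the structures. I hold on to three open matters: where the saddle point lies, how high it stands, and how the two new bonds share the change. I fix the terms for them.

The setting, unless another is named: electronic energy, B3LYP-D3(BJ)/def2-SVP, the gas phase, with a barrier measured from the complex of the two partners.

By bond order is meant the Wiberg bond order in the IAO basis, by charge the IAO charge.

I watch the pairs C1-C2 and N8-C5.

1% into the stretch of the path in which the bonds change, the electronic energy at B3LYP-D3(BJ)/def2-SVP in the gas phase stands at 8.1 kcal/mol above the complex of the two partners; C1-C2 is 2.71 Å long (bond order 0.05), N8-C5 is 2.60 Å long (0.06).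

Where does the transition state lie? 39% of the stretch of the path in which the bonds change lies before the transition state.

How high does it stand? The climb comes out as a 16.4 kcal/mol barrier in electronic energy above the complex of the two partners at B3LYP-D3(BJ)/def2-SVP in the gas phase. Right beside it stands a 19.1 kcal/mol barrier in electronic energy above the complex of the two partners at ωB97M-V/def2-TZVP//B3LYP-D3(BJ)/def2-SVP in the gas phase.

Which of the two new bonds has come further at that saddle point? At the transition state, C1-C2 and N8-C5 are about equally far along.

And along the whole path, do they change together or one after the other? Along the path C1-C2 and N8-C5 change together.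

I go on along the path and read C1-C2 and N8-C5 once more.

76% into the stretch of the path in which the bonds change, the electronic energy at B3LYP-D3(BJ)/def2-SVP in the gas phase stands at 1.5 kcal/mol below the complex of the two partners; C1-C2 is 1.88 Å long (bond order 0.79), N8-C5 is 1.86 Å long (0.75).

At 76% of that stretch the path is not yet at its end: the energy there lies 27.2 kcal/mol above the minimum at the product end of the path.

For the whole step the calculation gives a -28.7 kcal/mol reaction energy in electronic energy between the minima at the two ends of the path at B3LYP-D3(BJ)/def2-SVP in the gas phase. This step's reaction energy is better taken from ωB97M-V/def2-TZVP, which on the same geometries gives -35.7 kcal/mol.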